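What actually happens, bond by bond, when this triazine meets this alkyne?

Good question; let us take it slowly and start with the drawing: `c1n[cH:7][n:2][n:1][cH:4]1.CC(C)(c1ncco1)[C:3]#[CH:8]>>CC(C)(c1ncco1)[c:3]1[cH:7]nc[cH:4][cH:8]1.[N:1]#[N:2]`. The ring partner, `c1[cH:4][n:1][n:2][cH:7]n1`, is a six-membered ring with three nitrogens. Look at the atoms around it one at a time. C4 and C7 each carry one hydrogen. C4 is bonded to N1, C7 is bonded to N2, and N1 and N2 are neighbours. C7 has the third ring nitrogen on its other side, and C4 has an unlabelled ring carbon with its own hydrogen. The alkyne, `[CH:8]#[C:3]C(C)(C)c1ncco1`, ends in a triple bond between C3 and C8. C8 is the terminal carbon and carries one hydrogen. C3 carries a carbon with two methyl groups. That carbon also holds a five-membered ring with one oxygen and one nitrogen.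

Now read off what must change. C4-C8 and C7-C3 are the new bonds, C4-N1 and N2-C7 break, and N1 and N2 leave as `N#N`. C3 then lies between C7 and C8 in the new ring of `CC(C)(c1cccnc1)c1ncco1`, still carrying its substituted carbon.

As drawn, from left to right, this step is a Diels-Alder reaction of a triazine or pyridazine with an alkyne in which dinitrogen leaves in the same kinetic step. From the saddle point the path followed at this level leads down to the aromatic ring and dinitrogen; at the bicyclic adduct's geometry, far below the saddle point, it crosses a nearly flat shelf, falling only a little, without stopping at a minimum: on this path cycloaddition and loss of dinitrogen are one step.

The setting, unless another is named: electronic energy, B3LYP-D3(BJ)/def2-SVP, the gas phase, with a barrier measured from the complex of the two partners. By bond order is meant the Wiberg bond order in the IAO basis, by charge the IAO charge.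

Let us walk along the path, and keep an eye on C4 and C7 and on the alkyne carbons C8 and C3: at 1% of the stretch of the path in which the bonds change, the electronic energy at B3LYP-D3(BJ)/def2-SVP in the gas phase is 17.6 kcal/mol above the complex of the two partners, with C4-C8 at 2.46 Å (bond order 0.10), C7-C3 at 2.53 Å (0.09), C4-N1 at 1.34 Å (1.43), N2-C7 at 1.35 Å (1.40).

Where does the transition state lie? The transition state lies at 15% of the stretch of the path in which the bonds change. In the calculation the climb to that saddle point comes out as a 25.3 kcal/mol barrier above the complex of the two partners, in electronic energy at B3LYP-D3(BJ)/def2-SVP in the gas phase. Another calculation puts the same climb at a 27.2 kcal/mol barrier above the complex of the two partners, in electronic energy at ωB97M-V/def2-TZVP//B3LYP-D3(BJ)/def2-SVP in the gas phase.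

How far have the four bonds moved at that saddle point? At the transition state the four forming and breaking bonds stand, on average, at 20% of their change in bond order; under 40% counts as early and over 60% as late, so it is early; the per cent of the stretch measures something else, the place on the way.

Which of the two new bonds has come further there? C4-C8 and C7-C3 are about equally far along at the transition state.

And the two breaking bonds? C4-N1 and N2-C7 are about equally far along at the transition state.

Do the four bonds change together or one after the other? Along the path C4-C8 and C7-C3 change together. On the ring side, along the path C4-N1 and N2-C7 change together. Across the two pairs, along the path C4-N1 lags behind C4-C8, and along the path C7-C3 changes before N2-C7. For the new bonds, C4-C8 has made half of its change by 26% of the stretch of the path in which the bonds change, and C7-C3 has made half of its change by 29% of that stretch. For the breaking bonds, C4-N1 has made half of its change by 69% of that stretch, and N2-C7 has made half of its change by 70% of that stretch. The path runs in two stages through a single transition state, with no minimum between them.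

Now turn to N1 and N2 and their bonds to C4 and C7: at 99% of the stretch of the path in which the bonds change, the electronic energy at B3LYP-D3(BJ)/def2-SVP in the gas phase is 65.9 kcal/mol below the complex of the two partners, with C4-C8 at 1.41 Å (bond order 1.37), C7-C3 at 1.42 Å (1.30), C4-N1 at 2.34 Å (0.08), N2-C7 at 2.29 Å (0.09).

At 99% of that stretch the path is not yet at its end: the energy there lies 29.4 kcal/mol above the minimum at the product end of the path. The calculation gives a reaction energy of -95.3 kcal/mol between the minima at the two ends of the path, in electronic energy at B3LYP-D3(BJ)/def2-SVP in the gas phase.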